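Student: What happens to the barrier of this proton shift when the hydrogen on the amine nitrogen is swapped for a methyl group?

Tutor: Begin with the single change. In the methyl member the starting amine is `C[N:8]([CH3:4])CC#N`, and in the hydrogen member it is `[CH3:4][NH:8]CC#N`. Both drawings hold the cyanomethyl arm, the nitrogen N8, and the methyl carbon C4 that carries H4. The varied group sits directly on N8, and N8 is a reacting atom.

Now read the step itself off the labelled drawing, `C[N:8](CC#N)[CH3:4]>>C[NH+:8](CC#N)[CH2-:4]`. C4-H4 breaks. N8-H4 forms. The hydrogen moves from a carbon to the nitrogen next to it, and the three reacting atoms make up a three-membered ring at the transition state. The product is drawn with a positive formal charge on N8 and a negative one on C4.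

That leaves several questions open. How high is the climb in each member? Does the group on N8 alter the geometry at the top? Where does each path end?

Take the energies to begin with, and fix the convention: barriers are counted from the minimum at the reactant end of the path; unless something else is named they are given in electronic energy, in the gas phase, at ωB97M-V/def2-TZVP//B3LYP-D3(BJ)/def2-SVP. At this level of theory, from the hydrogen member to the methyl member the barrier goes down by 2.8 kcal/mol, from 85.1 kcal/mol to 82.3 kcal/mol.

Next comes the transition state. The varied group stands on N8. N8-H4 is the bond to ask about at the outset, then C4-H4. For the methyl member the calculation gives lengths of 1.11 Å for N8-H4 and 1.48 Å for C4-H4 at the transition state of the methyl member. For the hydrogen member it gives lengths of 1.11 Å for N8-H4 and 1.48 Å for C4-H4 at the transition state of the hydrogen member.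

How far have these bonds come in terms of bond order? A word on the measure is needed here: bond orders are Wiberg bond orders in the IAO basis, at B3LYP-D3(BJ)/def2-SVP. By that measure, the two forming and breaking bonds have made 67% of their change in bond order on average at the transition state of the methyl member, with a synchronicity of 0.98 at the transition state of the methyl member. Setting the pair side by side, the calculation finds that the two members are about the same in the N8-H4 distance, the C4-H4 distance, the mean share of their change in bond order that the two forming and breaking bonds have made and the synchronicity, all at the transition state. As for the position along the path, the transition state is late in both members.

What remains is the far end of each path, the charge-separated product. At this level, the reaction energy in electronic energy between the minima at the two ends of the path at ωB97M-V/def2-TZVP//B3LYP-D3(BJ)/def2-SVP in the gas phase for the methyl member, 66.3 kcal/mol, is lower than that for the hydrogen member, 68.2 kcal/mol.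

What comes with the lower barrier in this pair?

In this pair the lower barrier at ωB97M-V/def2-TZVP goes with the lower reaction energy between the minima at the two ends of the path.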